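A: Picture a forecaster holding the drawing: the structures, the bonds that change, the level and the medium. It had no number of the calculation. The drawing is this: `CO/[CH:9]=[CH:2]/COC/[CH:4]=[CH:1]/[CH:3]=[CH:7]/Cl>>CO[C@H:9]1[C@@H:2]2COC[C@H:4]2[CH:1]=[CH:3][C@H:7]1Cl`.

B: What can anyone read off that?

A: The step drawn here, read from left to right, is an intramolecular Diels-Alder reaction.

B: Which atoms do what?

A: The chain C4, C1, C3, C7 is the diene, with the chlorine on C7. The C2-C9 double bond is the dienophile, with the methoxy group on C9. A tether of carbon, oxygen and carbon runs from C2 to C4. C4-C2 and C7-C9 form, C1-C3 rises to a double bond, and C4-C1, C3-C7 and C2-C9 each drop to a single bond. The product has a five-membered ring holding the oxygen, fused to a six-membered carbon ring. This path is the trans one, with a trans ring fusion at the saddle point.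

B: How did the forecaster reason about the two new bonds?

A: The forecaster reasoned that the methoxy and chlorine groups would make C2 and C4 the two nucleophilic ends. It argued that the tether would then join two nucleophilic carbons, with no strong polarization to favour either bond. The forecaster expected geometry to decide instead. The short tether should pull C4-C2 tight, and C7-C9 should stay the longer of the two.

B: And the height of the climb?

A: The forecaster judged that the chlorine and methoxy groups would not do much to activate the step. It expected a barrier like that of an unactivated cycloaddition, pushed up further by the trans fusion.

B: The look of the saddle point?

A: The forecaster pictured both bonds beyond covalent length with the ring clearly forming, and it concluded that the transition state would be central.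

B: Now the calculation. Begin with the tethered bond.

A: The optimised structure places C4-C2 at 2.08 Å at the transition state. The forecast of 2.15 Å for C4-C2 proved 0.07 Å too long, which counts as a hit.

B: The other new bond?

A: The same structure has C7-C9 at 2.40 Å. The forecast of 2.35 Å for C7-C9 proved 0.05 Å too short, which counts as a hit.

B: How high is the climb?

A: Unless the sentence names something else, read every energy as electronic energy at ωB97M-V/def2-TZVP on geometries from B3LYP-D3(BJ)/def2-SVP in the gas phase and every barrier as measured from the reactant at its lowest located minimum. Level after level on the same structures (the saddle point and the minima on both sides, from B3LYP-D3(BJ)/def2-SVP), the barrier in electronic energy above the reactant at its lowest located minimum in the gas phase reads 28.3 kcal/mol at B3LYP-D3(BJ)/def2-SVP, 33.4 kcal/mol at M06-2X/def2-TZVP, 28.2 kcal/mol at PBE0-D3(BJ)/def2-TZVP, 31.9 kcal/mol at ωB97X-D/def2-SVP and 33.4 kcal/mol at ωB97M-V/def2-TZVP. The blind forecast of 31.0 kcal/mol for the barrier in electronic energy above the reactant at its lowest located minimum at ωB97M-V/def2-TZVP//B3LYP-D3(BJ)/def2-SVP in the gas phase proved 2.4 kcal/mol too low.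

B: And the product side?

A: The step comes out with a -32.3 kcal/mol reaction energy in electronic energy between the reactant and the product, each at its lowest located minimum at ωB97M-V/def2-TZVP//B3LYP-D3(BJ)/def2-SVP in the gas phase.

B: How far have the bonds come at the saddle point?

A: The charges are IAO charges and the bond orders are of Wiberg's kind, in the IAO basis, at B3LYP-D3(BJ)/def2-SVP. The bond order of C4-C2 at the transition state, 0.43, is larger than that of C7-C9, 0.30. Along the diene chain the calculation has a C1-C3 bond order of 1.40 at the transition state, a C4-C1 bond order of 1.40 and a C3-C7 bond order of 1.48. The dienophile bond stands with a C2-C9 bond order of 1.39.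

B: As shares of the full change?

A: C4-C2 stands at 44% of its change in bond order, and C7-C9 stands at 32% of its change in bond order. The two forming bonds have made 38% of their change in bond order on average.

B: What is the shape of the path, and where does the saddle point sit on it?

A: The path has a single stage. The blind forecast that the transition state would be central does not hold: this is an early transition state.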